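On seeing `C([C@H]1O[C@@H](n2c(=O)[nH]c(c(c2)[CH:3]=[O:6])=O)C[C@@H]1OC(C)=O)OC(=O)C.[C@@H]1([C:2](=O)[OH:9])CCC[N:8]1[C:11]1CCOC[CH:7]=1>>[C:2](=O)([O-:9])[C@@H]1CCC/[N+:8]1=[C:11]1/[C@H:7](COCC1)[C@@H:3]([OH:6])c1cn(c(=O)[nH]c1=O)[C@@H]1O[C@@H]([C@@H](OC(=O)C)C1)COC(C)=O` the forecaster thought of one cyclic event in which C7 would attack the formyl carbon C3 and the acid would hand H9 to O6.

The step is an addition of a proline enamine to an aldehyde.

Reading the drawing: C3 is the formyl carbon of the substrate, double-bonded to O6. In the pyranone proline enamine, N8 carries C11, C11 is double-bonded to C7 inside the six-membered oxygen ring, and H9 sits on O9 of the acid group. Three bonds change outright: C3-C7 forms, O6-H9 forms, H9-O9 breaks. C11-C7 becomes single, N8-C11 rises to a double bond, and C3-O6 turns into a single bond. In the product N8 carries a formal positive charge and O9 a formal negative one, both on the same molecule.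

The forecaster reasoned that a formyl group on an electron-poor uracil ring would be a good electrophile and that this should lower the barrier. It thought the enamine a fairly strong donor, with the pyran oxygen slightly reducing its nucleophilicity. In the gas phase charge separation should be costly. The forecaster argued that the internal proton shift would offset much of that cost by keeping iminium and carboxylate side by side. It assumed that a contact from the acid to O6 would pay for some of the organisation and that the same contact would stabilise the reactants. The forecaster concluded that the barrier should be kept down but should not be negligible.

The forecaster expected the transition state to be fairly early to middling in C3-C7 formation, because an activated aldehyde under acid assistance should need no close approach. It reasoned that O6 would gain charge as that bond forms, so the proton should be well along in its shift. H9-O9 should be clearly stretched beyond a normal acid bond, with the proton somewhat nearer O9 or roughly shared.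

Both energies and geometries were taken from OrbMol v2, a neural network potential.

Values are gas-phase electronic energy, counted from the complex of both partners.

The height of the step comes out as a 15.9 kcal/mol barrier. The blind forecast of 11.0 kcal/mol for the barrier ended up 4.9 kcal/mol too low. For the balance of the whole step, the computation finds a reaction energy of 2.1 kcal/mol, between the path's two minima. The barrier starts from one arrangement and conformer of the partners, and a lower one may exist.

Now the bonds, one group at a time. GFN2-xTB gave the Wiberg bond orders. The enamine part carries a C11-C7 bond order of 1.29 in the transition structure and an N8-C11 bond order of 1.41. The aldehyde group has a C3-O6 bond order of 1.37, and the acid group has an O9-C2 bond order of 1.27. The three bonds that form or break come to a C3-C7 bond order of 0.45, an O6-H9 bond order of 0.22 and an H9-O9 bond order of 0.61.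

Lengths next. The hydroxyl group on C3 comes with O6-H9 at 1.00 Å in the path's last minimum. The carbon-carbon contact shows C3-C7 of length 1.97 Å at the saddle point. The guess of 2.00 Å for C3-C7 lay 0.03 Å too long. The finished bond has C3-C7 measuring 1.57 Å at the product end of the path.

Last, the acid proton. The acid group comes with H9-O9 at 0.98 Å at the reactant end of the path. O6-H9 at the saddle, 1.39 Å, is longer than H9-O9, 1.06 Å. The blind forecast of 1.15 Å for H9-O9 at the transition state ended up 0.09 Å too long. The potential was fitted to ωB97M-V with def2-TZVPD. To match DFT on like steps, the energy of the saddle point was lowered by three tenths of a kcal/mol. Zero-point energy is missing from the electronic energies, while a hydrogen moves in this step.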